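In `[N-:4]=[N+:7]=[O:9].CC(C)(C)O[C:5]1=[CH:1]CCC1>>CC(C)(C)O[C@@:5]12CCC[C@@H:1]1[N:4]=[N:7][O:9]2`, you have to make the bonds O9-C5 and N4-C1. The step drawn here, read from left to right, is a 1,3-dipolar cycloaddition of nitrous oxide to an alkene. What are the two molecules? `[N-:4]=[N+:7]=[O:9]` is a chain of three atoms with N7 in the middle, drawn with a negative charge on N4 and a positive charge on N7. The alkene, `CC(C)(C)O[C:5]1=[CH:1]CCC1`, is a cyclopentene whose double bond joins C5 and C1. C5 carries a tert-butoxy group through that group's oxygen, and C1 carries one hydrogen. What has to give way for the new bonds? The O9-N7 bond drops to a single bond, and the C5-C1 bond drops to a single bond. And what is new in the product, `CC(C)(C)O[C@@:5]12CCC[C@@H:1]1[N:4]=[N:7][O:9]2`? It has a five-membered ring of C5, C1, N4, N7 and O9, fused to the carbocycle along C5-C1, with the two nitrogens joined by a double bond and no formal charges left. C5 now bears two oxygens, O9 and that of the tert-butoxy group, and C1 bears N4 and its hydrogen. On geometries from B3LYP-D3(BJ)/def2-SVP throughout: electronic energies in the gas phase, with barriers from the separated molecules. At B3LYP-D3(BJ)/def2-SVP this step's barrier is 18.4 kcal/mol, at ωB97M-V/def2-TZVP 25.1 kcal/mol: a move by +6.7 kcal/mol. The moves of 284 steps computed alike in its class have the median +5.4 kcal/mol; between +4.5 kcal/mol and +6.1 kcal/mol fall eight of ten moves: this step lies over the upper end of that span. The barrier at ωB97M-V/def2-TZVP of a next step computed alike is estimated by its barrier at B3LYP-D3(BJ)/def2-SVP with the class's median added, give or take 0.9 kcal/mol: for eight of ten or more of the counted steps the allowance was enough. Taken as it is, this step's barrier at B3LYP-D3(BJ)/def2-SVP misses the one at ωB97M-V/def2-TZVP by 6.7 kcal/mol; the class's median added gives a sum of 23.8 kcal/mol, 1.3 kcal/mol away: outside the allowance. This step is not among the 284 steps counted.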